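The forecaster's first thought on seeing `[N-:9]=[N+:2]=[O:8].CC(C)C[CH:5]=[C:3](C)C>>CC(C)C[C@@H:5]1[N:9]=[N:2][O:8][C:3]1(C)C` was that nitrous oxide would be a sluggish dipole. The step drawn here, read from left to right, is a 1,3-dipolar cycloaddition of nitrous oxide to an alkene. Partner A is `[N-:9]=[N+:2]=[O:8]`, which bears N2, O8 and N9, and partner B is `C[C:3](C)=[CH:5]CC(C)C`, which bears C3 and C5.

What must change in the structures? C3 carries two methyl groups, while C5 carries one hydrogen and the isobutyl chain. O8 has to bond to C3 and N9 to C5, and these new bonds close a ring of five atoms with N2 between O8 and N9. The C3-C5 double bond drops to a single bond, and O8-N2 drops to a single bond.

How high a barrier, then, and what kind of transition state? The forecaster reasoned that the termini of the dipole were poorly polarizable and that its frontier orbitals lay far apart. Those features should push the barrier up. The forecaster thought that the electron-rich alkene would ease it somewhat. Unequal substitution at C3 and C5 should make the two new bonds unequal at the transition state. N9-C5 was expected to be the shorter of the pair, and O8-C3 was expected to be the longer. The forecaster concluded that the transition state would be early. It reasoned that the step should be exothermic and that the forming bonds should still stand well above their product lengths.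

How far apart do the reacting atoms stand at the saddle point? The optimised structure has N9-C5 measuring 2.02 Å at the transition state. The forecast of 2.02 Å for N9-C5 proved exactly right, which counts as a hit. At the carbon with the two methyl groups, the calculation finds O8-C3 measuring 2.15 Å. The forecast of 2.30 Å for O8-C3 proved 0.15 Å too long, which counts as a hit. Is there an intermediate on the way to the ring? The path runs in one stage.

For the bonds themselves, bond orders are Wiberg bond orders in the IAO basis and charges are IAO charges, at B3LYP-D3(BJ)/def2-SVP. The new contacts carry a bond order of 0.43 for N9-C5 at the transition state and a bond order of 0.29 for O8-C3. The bonds of the partners stand at a bond order of 1.43 for C3-C5, a bond order of 1.39 for O8-N2 and a bond order of 2.08 for N9-N2. The finished ring has N9-C5 measuring 1.48 Å at the product end of the path and O8-C3 measuring 1.46 Å. Along the path, N9-C5 has covered 45% of the way to its product bond order at the transition state, and O8-C3 has covered 32% of the way to its product bond order. The pair shows a synchronicity of 0.83 at the transition state. On average the two forming bonds stand at 38% of their change in bond order at the transition state. As to where the transition state sits on the path, the blind forecast that the transition state would be early holds: this is an early transition state.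

Does charge pass between the partners? Partner B has given up 0.21 e of charge at the transition state, and partner A has taken up 0.21 e of charge at the transition state.

What does reaching this geometry cost? Energies enter the story now, and here the level is ωB97M-V/def2-TZVP//B3LYP-D3(BJ)/def2-SVP in the gas phase, energies are told in enthalpy and a barrier is measured from the separated molecules, save where something else is named. In the split between distortion and interaction, the 34.8 kcal/mol of electronic energy to distort partner A, the 10.1 kcal/mol of electronic energy to distort partner B and the electronic interaction energy of -22.6 kcal/mol between them add up to the barrier of 22.3 kcal/mol in electronic energy above the separated molecules at B3LYP-D3(BJ)/def2-SVP in the gas phase. The closed ring comes with a reaction energy of -12.9 kcal/mol at ωB97M-V/def2-TZVP//B3LYP-D3(BJ)/def2-SVP in the gas phase, in enthalpy, between the separate, relaxed molecules of the two sides. For the climb itself the calculation reaches a 28.0 kcal/mol barrier at ωB97M-V/def2-TZVP//B3LYP-D3(BJ)/def2-SVP in the gas phase, in enthalpy, above the separated molecules. The blind forecast of 24.0 kcal/mol for the barrier in enthalpy above the separated molecules at ωB97M-V/def2-TZVP//B3LYP-D3(BJ)/def2-SVP in the gas phase proved 4.0 kcal/mol too low.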